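The bonds that have to be made and broken are those of the reaction `CC(C)(C)[S@@:1](=[O:2])[S:5][CH2:4]C1CC1>>CC(C)(C)[S:1][OH:2].C1CC1[CH:4]=[S:5]`. The step drawn here, read from left to right, is a syn elimination of a thiosulfinate over five centres, giving a thiocarbonyl compound and a sulfenic acid. On the product side H4-O2 is the one new bond, while H4-C4 and S5-S1 are gone. The molecule on the left is the thiosulfinate. Its S1 is bonded to O2, to S5 and to a carbon bearing three methyl groups, and the drawing gives S1 a defined configuration. S5 is joined to C4, a methylene carbon that holds H4, one further hydrogen and a cyclopropyl ring, whose three carbons make up the one ring of the molecule. H4 passes from C4 to O2. On the right stand two separate molecules. In the sulfenic acid, S1 is bonded to the carbon with the three methyl groups and to O2, which bears the former H4 as a hydroxyl group; S1-O2 drops to a single bond, and the drawing marks no configuration at S1. In the thiocarbonyl compound, S5 is a terminal sulfur on C4, and C4-S5 rises to a double bond. C4 there carries the cyclopropyl ring and one hydrogen. One set of geometries, optimised at B3LYP-D3(BJ)/def2-SVP, serves both levels; a reaction energy is the difference between the separate, relaxed molecules of the two sides; the comparison is of electronic energies in the gas phase. This step's reaction energy is 7.2 kcal/mol at B3LYP/def2-SVP and 16.1 kcal/mol at B3LYP-D3(BJ)/def2-SVP: the reaction energy shifts by +8.9 kcal/mol. Within the class, over 96 counted steps, the median shift is +7.7 kcal/mol, with eight of ten between +6.2 kcal/mol and +8.9 kcal/mol; among those counted, this step lies at the upper end of that span. On a further step of the class, add 7.7 kcal/mol to its reaction energy at B3LYP/def2-SVP to estimate the one at B3LYP-D3(BJ)/def2-SVP, allowing 1.5 kcal/mol (how far that span reaches from its median); the margin is on the shift between the two levels alone, not on how accurate either level is. Worked on this step, 7.2 kcal/mol plus 7.7 kcal/mol makes 14.9 kcal/mol, against 16.1 kcal/mol at B3LYP-D3(BJ)/def2-SVP; the difference, 1.2 kcal/mol, is inside the margin; taken over unchanged, the value at B3LYP/def2-SVP would lie 8.9 kcal/mol from the one at B3LYP-D3(BJ)/def2-SVP.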